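You are going to stand where the forecaster stood. It had the structures, the bonds that change, the level, the medium and the question, and it had no number of the calculation in view. Nothing about the path was in front of it, and at this stage nothing is in front of you either. Here is the step as drawn: `[CH3:8][OH:7].C1CC1[CH:6]=[O:9]>>[CH2:8]=[O:7].C1CC1[CH2:6][OH:9]`.

As drawn, from left to right, this step is an uncatalysed transfer of two hydrogens from an alcohol to a carbonyl group.

Partner A is `[CH3:8][OH:7]`, which bears H8, H7, O7 and C8, and partner B is `[O:9]=[CH:6]C1CC1`, which bears C6 and O9.

Now read the drawing with me. H8 and O7 both sit on C8, and H7 sits on O7. In partner B, C6 is double-bonded to O9. Partner B also carries a ring of three carbons. What must change? H8-C6 and H7-O9 form, while H8-C8 and O7-H7 break. C8-O7 rises to a double bond, and C6-O9 drops to a single bond. Keep those atoms in front of you as we go, and ask yourself what you would say from this picture alone.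

Here is how the forecaster argued. The forecaster reasoned that no metal or acid would polarize either carbonyl group. It reasoned that the electrons would have to reorganize through a neutral ring. The forecaster thought that the alcohol would offer no alkyl group to stabilize a partial positive charge at C8. The forecaster judged that this would push the barrier upward. The ring beside C6 should make that carbon a slightly less eager acceptor.

What about the look of the transition state? The forecaster argued that the products would lie above the reactants. It reasoned that an uphill step would place the transition state on the product side. The forming bond H8-C6 should be shorter than the breaking bond H8-C8. A late transition state was therefore expected. The forecaster guessed a figure for the barrier and for each of those two lengths.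

Now open the calculation. How high is the climb? For the energies from here on, barriers are counted from the complex of the two partners; unless something else is named they are given in free energy (harmonic, 1 M), in the gas phase, at ωB97M-V/def2-TZVP//B3LYP-D3(BJ)/def2-SVP. With the saddle point and the minima on both sides kept as optimised at B3LYP-D3(BJ)/def2-SVP, the barrier in free energy (harmonic, 1 M) above the complex of the two partners in the gas phase comes to 34.3 kcal/mol at B3LYP-D3(BJ)/def2-SVP, 37.3 kcal/mol at B3LYP-D3(BJ)/6-31G(d), 36.8 kcal/mol at M06-2X/def2-TZVP, 31.5 kcal/mol at PBE0-D3(BJ)/def2-TZVP and 38.4 kcal/mol at ωB97M-V/def2-TZVP. The blind forecast of 46.0 kcal/mol for the barrier in free energy (harmonic, 1 M) above the complex of the two partners at ωB97M-V/def2-TZVP//B3LYP-D3(BJ)/def2-SVP in the gas phase came out 7.6 kcal/mol too high.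

Where does the step end? The calculation reports a reaction energy in free energy (harmonic, 1 M) between the minima at the two ends of the path at ωB97M-V/def2-TZVP//B3LYP-D3(BJ)/def2-SVP in the gas phase that comes to 9.2 kcal/mol.

Next, the geometry. What happens to the hydrogen H8 on its way across? The computed path takes you from H8-C8 at 1.11 Å at the reactant end of the path to H8-C8 at 1.34 Å at the transition state. The forecast of 1.43 Å for H8-C8 came out 0.09 Å too long, which counts as a hit.

Look now at the receiving carbon. For C6 the optimised structures have H8-C6 at 1.11 Å at the product end of the path and H8-C6 at 1.35 Å at the transition state. The forecast of 1.32 Å for H8-C6 came out 0.03 Å too short, which counts as a hit.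

And the second hydrogen? H7 moves from O7-H7 at 0.98 Å at the reactant end of the path to O7-H7 at 1.24 Å at the transition state. Its new partner O9 shows H7-O9 at 1.15 Å, and the path closes with H7-O9 at 0.97 Å at the product end of the path.

Two more measures come in at this point: by bond order is meant the Wiberg bond order in the IAO basis, by charge the IAO charge, at B3LYP-D3(BJ)/def2-SVP. Before you use them, glance at the orbitals of the two partners: the gap from the HOMO of partner A to the LUMO of partner B at B3LYP-D3(BJ)/def2-SVP, 6.6 eV, is smaller than the gap from the HOMO of partner B to the LUMO of partner A at B3LYP-D3(BJ)/def2-SVP, 8.4 eV. Which way does charge travel between them? Partner A has given up 0.18 e of charge at the transition state, and partner B has taken up 0.18 e of charge at the transition state. Take O9 as your example, which moves from a charge of -0.39 e on O9 at the reactant end of the path to a charge of -0.47 e on O9 at the transition state.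

What does reshaping the two molecules cost? The electronic distortion energy of partner B at B3LYP-D3(BJ)/def2-SVP in the gas phase, 17.4 kcal/mol, is smaller than that of partner A, 54.1 kcal/mol. Against that bill stands an electronic interaction energy of -46.2 kcal/mol between the two distorted partners at the transition state at B3LYP-D3(BJ)/def2-SVP in the gas phase.

Then the carbon-oxygen bonds, which the drawing changed from single to double and from double to single. The calculation has C8-O7 with a bond order of 1.36 at the transition state and C6-O9 with a bond order of 1.29.

So how far have the four bonds that form and break come? Start with the two that involve H8. H8-C6 stands at 49% of its change in bond order, and H8-C8 stands at 50% of its change in bond order. H8-C8 and H8-C6 are about equally far along at the transition state. Now take the two that involve H7. H7-O9 stands at 55% of its change in bond order at the transition state, and O7-H7 stands at 55% of its change in bond order. At the transition state, H7-O9 and O7-H7 are about equally far along. Over all four, the four forming and breaking bonds have made 52% of their change in bond order on average at the transition state. The blind forecast that the transition state would be late does not hold: this is a central transition state.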